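Note to self, on one step, starting from the drawing: `Fc1ccc([N:9]=[N+:7]=[N-:6])cc1.CS(=O)(=O)[C:5](C)=[CH2:8]>>CS(=O)(=O)[C@:5]1(C)[N:6]=[N:7][N:9](c2ccc(F)cc2)[CH2:8]1`. On the azide, N9 carries the fluorophenyl ring, N6 is the terminal nitrogen, and N7 stands between them. On the alkene, C5 carries a methyl group and the methylsulfonyl group, while C8 is a plain methylene end. Reading across the arrow, N9-C8 forms and N6-C5 forms, so the nitrogen with the ring is joined to the methylene end and the terminal nitrogen to the substituted carbon. The product holds a five-membered ring of C5, N6, N7, N9 and C8, with the methyl and methylsulfonyl groups both on C5. C8-C5 drops to a single bond, and so does N9-N7.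

As drawn, from left to right, this step is a 1,3-dipolar cycloaddition of an azide to an alkene.

At the saddle point the reacting atoms form a ring of five atoms. The saddle point and the minima on both sides were optimised at B3LYP-D3(BJ)/def2-SVP, and every other level below is a single point on those geometries. Open questions: how high is the barrier at each level, what reaction energy stands beside it, and how far apart are the numbers from level to level?

The level is B3LYP-D3(BJ)/def2-SVP in the gas phase, the energies are given in electronic energy and a barrier is counted from the separated molecules, unless something else is named. The step comes with a 10.2 kcal/mol barrier above the separated molecules, in electronic energy at B3LYP-D3(BJ)/def2-SVP in the gas phase. The change as drawn comes with a -32.4 kcal/mol reaction energy between the separate, relaxed molecules of the two sides, in electronic energy at B3LYP-D3(BJ)/def2-SVP in the gas phase.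

Now one change at a time, beginning with the dispersion term. With the basis set kept and that term left off, the step has a 19.8 kcal/mol barrier above the separated molecules, in electronic energy at B3LYP/def2-SVP//B3LYP-D3(BJ)/def2-SVP in the gas phase. The drawn change then comes with a -24.1 kcal/mol reaction energy between the separate, relaxed molecules of the two sides, in electronic energy at B3LYP/def2-SVP//B3LYP-D3(BJ)/def2-SVP in the gas phase. At B3LYP-D3(BJ)/def2-SVP, in electronic energy, the D3(BJ) dispersion term lowers the barrier, counted from the separated molecules, by 9.6 kcal/mol.

Next the basis set changes, with the dispersion term back in. The step now has a 15.5 kcal/mol barrier above the separated molecules, in electronic energy at B3LYP-D3(BJ)/def2-TZVP//B3LYP-D3(BJ)/def2-SVP in the gas phase. For the two sides the calculation has a -23.7 kcal/mol reaction energy between the separate, relaxed molecules of the two sides, in electronic energy at B3LYP-D3(BJ)/def2-TZVP//B3LYP-D3(BJ)/def2-SVP in the gas phase. Going from B3LYP-D3(BJ)/def2-SVP to B3LYP-D3(BJ)/def2-TZVP//B3LYP-D3(BJ)/def2-SVP, in electronic energy in the gas phase, raises the barrier, counted from the separated molecules, by 5.3 kcal/mol.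

Two levels remain, and each brings its own functional and basis set. The next single point gives a 15.2 kcal/mol barrier above the separated molecules, in electronic energy at M06-2X/6-311+G(d,p)//B3LYP-D3(BJ)/def2-SVP in the gas phase. Beside it stands a -33.9 kcal/mol reaction energy between the separate, relaxed molecules of the two sides, in electronic energy at M06-2X/6-311+G(d,p)//B3LYP-D3(BJ)/def2-SVP in the gas phase. Going from B3LYP-D3(BJ)/def2-SVP to M06-2X/6-311+G(d,p)//B3LYP-D3(BJ)/def2-SVP, in electronic energy in the gas phase, raises the barrier, counted from the separated molecules, by 5.0 kcal/mol.

The final single point gives a 20.3 kcal/mol barrier above the separated molecules, in electronic energy at ωB97X-D/def2-TZVP//B3LYP-D3(BJ)/def2-SVP in the gas phase. Beside that stands a -29.4 kcal/mol reaction energy between the separate, relaxed molecules of the two sides, in electronic energy at ωB97X-D/def2-TZVP//B3LYP-D3(BJ)/def2-SVP in the gas phase. Going from B3LYP-D3(BJ)/def2-SVP to ωB97X-D/def2-TZVP//B3LYP-D3(BJ)/def2-SVP, in electronic energy in the gas phase, raises the barrier, counted from the separated molecules, by 10.1 kcal/mol.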